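The bonds that change open this account, and they belong to the following step: `CC[C:2](c1ccn(-c2ccc(S(N)(=O)=O)cc2)c1C)=[O:4].[IrH+:5]1<-2<-3<-4<-5(<-[NH:7](C)CC[O:1]1)<-[cH-]1[cH]5[cH]2[cH]4[cH]13>>CC[C@@H:2](c1ccn(-c2ccc(S(N)(=O)=O)cc2)c1C)[OH:4].[Ir+:5]1<-2<-3<-4<-5([O:1]CC[N:7]1C)<-[cH]1[cH]5[cH]4[cH]2[cH-]13`. As drawn, C2-H5 and O4-H7 form, and Ir5-H5 and N7-H7 break. What happens here is the reduction of a carbonyl group by an iridium hydride and the amine bound beside it. The ligands on Ir5 at the start include cyclopentadienyl and an amino alkoxide. The neural network potential OrbMol v2 gave both energies and geometries. Ir5 carries H5 directly, and N7 carries H7 and a methyl group, while a chain of methylene groups joins N7 to O1 and closes a chelate ring through the metal. The whole is neutral, as the charges drawn on the metal and on its ring cancel. At the start and at the end the two molecules lie together as one complex. In the ketone, C2 carries an ethyl group and a pyrrole ring; that ring bears a methyl group and, on its nitrogen, a benzene ring with a sulfonamide group. The aromatic ring on C2 points away from the ring ligand of Ir5, and the opposite arrangement was not computed.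

The forecaster had the drawing, the kind of step, the method and a note on the starting form, but no number. The forecaster took the metal for a strong hydride donor with the proton on N7 held beside it, and looked for one concerted outer-sphere step in which H5 passed to C2 as H7 passed to O4, with no prior contact between the carbonyl and iridium. The forecaster counted an attraction between O4 and N7-H7 in the starting minimum as part of the reference, and reasoned that this pushed the barrier up a little. The ring ligand, lacking methyl groups, seemed to leave the hydride only moderately rich, though the alkoxide oxygen O1 was thought to offset this by pushing electrons into the metal. The forecaster judged the ketone a poor acceptor, as the electron-rich nitrogen ring donated into the carbonyl and the ring's methyl group and the ethyl group added crowding, and it expected some twisting still at the saddle point; it reasoned that this placed the barrier above that of a simple activated ketone. The forecaster weighed the loss of ring-carbonyl conjugation and of the metal-hydride bond against donation from nitrogen into the unsaturated amido-alkoxide iridium centre and hydrogen bonding from the new alcohol to the basic ligand atoms. The step was judged mildly uphill on that balance. The forecaster reasoned that a mildly uphill step with a reluctant acceptor suggested a slightly late hydride transfer, and it expected the forming bond to carbon to stay well stretched and the bond to iridium to lengthen only modestly.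

Now for the outcome. OrbMol v2 was fitted to ωB97M-V/def2-TZVPD, and a small network taught at that level on like steps corrected its electronic energies. The electronic energies include no zero-point energy, and a hydrogen moves in this step. Numbers mean gas-phase electronic energy, measured from the starting form. The step passes through a saddle point 26.6 kcal/mol above the start. The barrier is counted from one conformer and arrangement of the partners, and a lower one is not ruled out. The forecast of 11.0 kcal/mol for the barrier came out 15.6 kcal/mol too low. The step ends 7.3 kcal/mol above its start. For the end minus the start the forecast stood at 4.0 kcal/mol, 3.3 kcal/mol too low.

Geometry comes next. At the transition state the hydride lies nearer to carbon than to the metal but still bridges both, and the proton is on the move. At the top of the barrier the angle Ir5-H5-C2 comes to 152°. C2-H5 is 1.26 Å at the top of the barrier and 1.10 Å in the final form, and for C2-H5 at the saddle point the forecast came to 1.55 Å, 0.29 Å too long. Ir5-H5 runs from 1.57 Å in the starting form to 1.86 Å at the top of the barrier, and for Ir5-H5 at the saddle point the forecast stood at 1.73 Å, 0.13 Å too short. N7-H7 passes from 1.02 Å in the starting form to 1.22 Å at the top of the barrier. The saddle-point length of O4-H7 is left out, as the method fixes it less well. The alcohol holds C2 as a stereocentre carrying the former H5, O4, the ethyl group and the pyrrole ring, and the iridium partner keeps O1, N7 and the ring ligand. O4-H7 is 0.97 Å in the final form. O4-C2 comes to 1.33 Å at the top of the barrier, against 1.22 Å in the starting form and 1.43 Å in the final form. Ir5-N7 comes to 2.08 Å at the top of the barrier, against 2.14 Å in the starting form and 1.92 Å in the final form. In the starting form Ir5-O1 is 2.06 Å, at the top of the barrier 2.01 Å, in the final form 1.98 Å. The earlier and later steps of the cycle were left out.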